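Question: how does the four-membered lactone `C[C@:3]1(c2c(F)c(F)c(F)c(F)c2F)[CH2:9][C:5](=O)[O:2]1` fall apart into `CC(=O)c1c(F)c(F)c(F)c(F)c1F` and `C=C=O`, and how high is the hill on the way?

Start with what the drawing shows. The ring has four members: O2, C3, C9 and C5. C3 is a quaternary carbon that carries a methyl group and a pentafluorophenyl ring besides its two ring neighbours, O2 and C9. C9 is a methylene carbon, placed between C3 and C5. C5 is the carbonyl carbon of the lactone and is bonded to the ring oxygen O2. To reach the products, C9-C3 breaks and O2-C5 breaks. These two bonds lie opposite each other in the ring, so the molecule splits into two parts. C3 and O2 stay joined, and C3-O2 rises to a double bond, which makes the ketone. C9 and C5 stay joined as well, and C9-C5 rises to a double bond, which makes ketene.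

What would one expect from these structures alone? The forecaster saw no cheaper route through an intermediate and expected a single passage in which both bonds are stretched. The forecaster thought C9-C3 the weaker of the two bonds. It reasoned that stretching this bond would put electron density on C9, that the neighbouring carbonyl group could take this density up, and that the lone pairs of O2 would support C3. Letting O2-C5 go at the start would, in the forecaster's view, leave an alkoxide beside an acylium-like carbon, so it expected C9-C3 to change before O2-C5. The forecaster judged the pentafluorophenyl group to give no help to cationic character at C3, and it expected no lowering of the barrier from it. The forecaster argued that ketene is an energetic product, so the transition state should be late and the barrier should be high.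

Now follow the path. Two conventions come beforehand: the level is B3LYP-D3(BJ)/def2-SVP in the gas phase and the energies are given in electronic energy, unless something else is named; a barrier is counted from the minimum at the reactant end of the path. Also, bond orders are Wiberg bond orders in the IAO basis and charges are IAO charges.

Look at the ring near the reactant end, at the two bonds that are to go: 3% into the stretch of the path in which the bonds change, the electronic energy at B3LYP-D3(BJ)/def2-SVP in the gas phase stands at 16.4 kcal/mol above the minimum at the reactant end of the path; C9-C3 is 1.62 Å long (bond order 0.93), O2-C5 is 1.39 Å long (0.97). The next thing to locate is the top of the hill, and the transition state lies at 58% of the stretch of the path in which the bonds change. On the position of the saddle point, the blind forecast that the transition state would be late does not hold: judged by how far the bond changes have come, the transition state is central. For the height of the climb the calculation gives a barrier of 49.4 kcal/mol in electronic energy above the minimum at the reactant end of the path at B3LYP-D3(BJ)/def2-SVP in the gas phase. A single-point energy on the same geometry yields a barrier of 55.7 kcal/mol in electronic energy above the minimum at the reactant end of the path at ωB97M-V/def2-TZVP//B3LYP-D3(BJ)/def2-SVP in the gas phase. The blind forecast of 50.0 kcal/mol for the barrier in electronic energy above the minimum at the reactant end of the path at B3LYP-D3(BJ)/def2-SVP in the gas phase came out 0.6 kcal/mol too high, which counts as a hit.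

Beyond the top, look again at the same two bonds, now on the product side: 75% into the stretch of the path in which the bonds change, the electronic energy at B3LYP-D3(BJ)/def2-SVP in the gas phase stands at 44.9 kcal/mol above the minimum at the reactant end of the path; C9-C3 is 2.51 Å long (bond order 0.11), O2-C5 is 1.88 Å long (0.29). How do the two breaking bonds stand to each other along the way? In the calculation, C9-C3 reaches half of its change at 47% of the stretch of the path in which the bonds change, and O2-C5 reaches half of its change at 60% of that stretch. Turning to the sequence: the blind forecast that C9-C3 would change before O2-C5 along the path has the numbers leaning in its favour: they put C9-C3 ahead, though not by enough on every measure for a firm call. As to the shape of the whole path, the forecast that the path would run in one stage holds: the path runs in one stage.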